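Look first at what sits on the reacting atoms. In `C[C:1]#[N+:7][CH2-:2]` a methyl group stands on C1, N7 carries the formal positive charge, and C2 is a methylene end with the formal negative charge. In `CC/[CH:4]=[CH:8]/[N+](=O)[O-]` an ethyl group stands on C4 and the nitro group on C8. The product `CC[C@@H:4]1[CH2:2][N:7]=[C:1](C)[C@H:8]1[N+](=O)[O-]` is a five-membered ring. Which bonds must change? C1-C8 forms and C2-C4 forms, while C8-C4 drops to a single bond and C1-N7 drops to a double bond.

What would you say without a computer? The forecaster reasoned that the nitro group pulls electron density out of the alkene and that the anionic carbon of the ylide should reach for the remote alkene carbon. It thought that bending the ylide would cost little and that the orbital interaction with its partner would be large, so it expected a very low barrier. The forecaster argued that the reaction energy should be strongly negative, since two new carbon-carbon bonds would replace two pi bonds and the charge separation would vanish.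

Now you need a convention: barriers are counted from the separated molecules; unless something else is named they are given in electronic energy, in the gas phase, at ωB97M-V/def2-TZVP//B3LYP-D3(BJ)/def2-SVP. For the saddle point the calculation gives a -0.8 kcal/mol barrier in electronic energy above the separated molecules at ωB97M-V/def2-TZVP//B3LYP-D3(BJ)/def2-SVP in the gas phase. On the climb, the blind forecast of 4.0 kcal/mol for the barrier in electronic energy above the separated molecules at ωB97M-V/def2-TZVP//B3LYP-D3(BJ)/def2-SVP in the gas phase was 4.8 kcal/mol too high. Across the whole step you find a reaction energy of -78.2 kcal/mol in electronic energy between the separate, relaxed molecules of the two sides at ωB97M-V/def2-TZVP//B3LYP-D3(BJ)/def2-SVP in the gas phase. The blind forecast of -57.0 kcal/mol for the reaction energy in electronic energy between the separate, relaxed molecules of the two sides at ωB97M-V/def2-TZVP//B3LYP-D3(BJ)/def2-SVP in the gas phase was 21.2 kcal/mol too high.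

How does the number move with the kind of energy? Take the zero-point term: going from electronic energy to electronic energy with zero-point energy at B3LYP-D3(BJ)/def2-SVP in the gas phase raises the barrier, counted from the separated molecules, by 1.1 kcal/mol. For the enthalpy, going from electronic energy to enthalpy at B3LYP-D3(BJ)/def2-SVP in the gas phase moves the barrier, counted from the separated molecules, by 0.7 kcal/mol, which counts as about the same. The harmonic free energy comes out as a 12.7 kcal/mol barrier in free energy (harmonic, 1 atm) above the separated molecules at ωB97M-V/def2-TZVP//B3LYP-D3(BJ)/def2-SVP in the gas phase. What is the treatment of low modes after Grimme? Each vibration's entropy is placed between that of a harmonic oscillator and that of a free rotor, closer to the rotor the softer the vibration is, while zero-point energy and enthalpy stay harmonic. With it you get a 13.2 kcal/mol barrier in free energy (low modes after Grimme, 1 atm) above the separated molecules at ωB97M-V/def2-TZVP//B3LYP-D3(BJ)/def2-SVP in the gas phase. Changing the standard state as well leaves an 11.3 kcal/mol barrier in free energy (low modes after Grimme, 1 M) above the separated molecules at ωB97M-V/def2-TZVP//B3LYP-D3(BJ)/def2-SVP in the gas phase.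

From where else can you count? The two partners form a complex, and from it the same saddle point means a 4.7 kcal/mol barrier in electronic energy above the complex of the two partners at ωB97M-V/def2-TZVP//B3LYP-D3(BJ)/def2-SVP in the gas phase.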